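`O=[C:9]1[C@H:5]2[C:7](c3ccccc3)=[CH:6][C@@H:4]([O:8]1)[CH:1]=[C:3]2C(F)(F)F>>O=[C:9]=[O:8].FC(F)(F)[c:3]1[cH:5][c:7](-c2ccccc2)[cH:6][cH:4][cH:1]1`

`CO[C:3]1=[CH:1][C@@H:4]2[CH:6]=[C:7](c3ccccc3)[C@H:5]1[C:9](=O)[O:8]2>>O=[C:9]=[O:8].CO[c:3]1[cH:5][c:7](-c2ccccc2)[cH:6][cH:4][cH:1]1`

Each of the two reactions drawn here, read from left to right, is a retro-Diels-Alder loss of carbon dioxide from the bicyclic adduct of a 2-pyrone and an alkyne.

Same in both reactions: the bicyclic skeleton. A six-membered carbon ring with two double bonds is spanned by a two-atom ester bridge. The labels serve the trifluoromethyl member and the methoxy member alike. The ring runs C5, C7, C6, C4, C1, C3 and back to C5, with its double bonds at C7-C6 and C3-C1. C4 and C5 are the bridgeheads. C9 is the carbonyl carbon of the bridge, bonded to C5 and to O8, and O8 is bonded to C4. C7 carries a phenyl group in both.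

Two bonds break, C5-C9 and C4-O8, and no new bond forms between separate atoms. The bridge leaves as carbon dioxide: O8-C9 rises to a double bond, and C9 keeps its carbonyl oxygen. The six ring carbons stay behind as a benzene ring.

The one changed group is on C3: trifluoromethyl in the trifluoromethyl member, methoxy in the methoxy member. C3 is in neither breaking bond. It is bonded directly to C5, so the group stands next to a reacting atom. C1 lies between C3 and C4, the other bridgehead.

Products: carbon dioxide in both, plus a benzene ring with the phenyl group on C7 and the changed group on C3. C5 lies between those two carbons, so the two substituents stand meta to each other.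

A barrier means, for both members, the height above the reactant at its lowest located minimum; which barrier is the lower is said only for gaps over 1.0 kcal/mol; one set of geometries, from B3LYP-D3(BJ)/def2-SVP, serves both kinds of energy, and the harmonic frequencies come from there too; every barrier below is computed at B3LYP-D3(BJ)/def2-SVP in the gas phase; zero-point-corrected means that the zero-point energy of the harmonic vibrations is added to the electronic energy.

The trifluoromethyl member's barrier stands at 14.0 kcal/mol and the methoxy member's at 11.5 kcal/mol in electronic energy; the gap is 2.5 kcal/mol, and the lower barrier is the methoxy member's.

In the zero-point-corrected energy the calculation gives 12.3 kcal/mol for the trifluoromethyl member and 10.0 kcal/mol for the methoxy member: the two lie 2.3 kcal/mol apart, and the methoxy member has the lower barrier.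

The barriers move by -1.7 kcal/mol for the trifluoromethyl member and by -1.5 kcal/mol for the methoxy member between electronic energy and the zero-point-corrected energy: the gap (the methoxy member's barrier less the trifluoromethyl member's) goes from -2.5 kcal/mol to -2.3 kcal/mol and so moves by 0.2 kcal/mol.

Taking the counted pairs of the class together, 329 pairs of 247 reactions, the median size of a barrier's move is 1.7 kcal/mol, that of a gap's move 0.1 kcal/mol; 0.2 kcal/mol or less is the move of eight gaps in ten; where the gap is called in electronic energy, in 129 pairs, the order holds in the zero-point-corrected energy in 123, turns in none and is too close to call in 6; the class's count takes in this pair too.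

As for a further pair of this class, the gap in electronic energy carries over to the zero-point-corrected energy as it is, within 0.2 kcal/mol in eight cases of ten; the barriers themselves move at least twice as far: 1.7 kcal/mol in the median against 0.1 kcal/mol; what is counted is what the change of the kind of energy does to a pair's gap, not the error of the harmonic treatment.

With 0.2 kcal/mol, the move of this pair's gap lies within the allowance of 0.2 kcal/mol; and the order stands: the lower barrier is the methoxy member's in electronic energy and in the zero-point-corrected energy.

How often such an estimate holds was counted on some computed cases of the class; for further cases it may hold less often.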